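Let us begin with what the forecaster had on the desk: the structures, the bonds that change, the level, the medium and the question. It saw no number from the calculation, so everything it said about this case had to come from the drawings alone. You get the same view now, and here is the reaction as drawn: `N#CC[N:4]=[N+:7]=[N-:6].Brc1ccc(C[C:9]#[CH:2])cc1>>N#CC[n:4]1[n:7][n:6][c:9](Cc2ccc(Br)cc2)[cH:2]1`.

The step drawn here, read from left to right, is a 1,3-dipolar cycloaddition of an azide to an alkyne.

Partner A is `N#CC[N:4]=[N+:7]=[N-:6]`, which bears N4, N6 and N7, and partner B is `[CH:2]#[C:9]Cc1ccc(Br)cc1`, which bears C2 and C9.

What can you read off the drawing? N4 carries the cyanomethyl group, N7 is the central azide nitrogen and N6 is the terminal one. As drawn, N7 bears the formal positive charge and N6 the formal negative charge. C2 is the alkyne carbon with the hydrogen on it, and C9 carries the methylene that leads to the bromophenyl ring. Two bonds form, N4-C2 and N6-C9. The drawn product holds a five-membered ring.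

So what should the barrier look like from here? The forecaster reasoned that the cyanomethyl group would draw electron density from the azide and lower its frontier orbitals somewhat. It assumed that the methylene would insulate the bromophenyl ring from the alkyne. The forecaster concluded that neither partner would be strongly activated. It expected the pairing to give the barrier no real relief, and that expectation led to its estimate.

And the two forming bonds? The forecaster reasoned that C2 would be the open end of the alkyne and that N4 would be the more nucleophilic nitrogen. It expected the benzyl group on C9 to resist the approach of N6. N4-C2 should then be the shorter of the two at the transition state, and N6-C9 should be the longer.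

What about the overall look of that transition state? The forecaster reasoned that the strongly exothermic formation of the ring would pull the structure toward the reactants, but that the barrier would keep it from being very early. It judged the transition state central.

Now open the calculation and walk along the path. The path runs in one stage.

Go to the saddle point and put a ruler on the new bonds. The optimised structure has an N4-C2 distance of 2.22 Å at the transition state, and the forecast of 2.15 Å for N4-C2 turned out 0.07 Å too short, which counts as a hit. Next comes an N6-C9 distance of 2.18 Å: the forecast of 2.30 Å for N6-C9 turned out 0.12 Å too long, which counts as a hit. Set the pair side by side. N6-C9 at the transition state, 2.18 Å, is shorter than N4-C2, 2.22 Å. For scale, look at the finished ring, which has an N4-C2 distance of 1.36 Å at the product end of the path and an N6-C9 distance of 1.37 Å.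

A ruler is one yardstick, and you also need another one: bond orders are Wiberg bond orders in the IAO basis and charges are IAO charges, at B3LYP-D3(BJ)/def2-SVP. How far have the new bonds come? The saddle point carries N4-C2 with a bond order of 0.26 at the transition state and N6-C9 with a bond order of 0.29. Inside the partners, the same structure has N7-N6 with a bond order of 2.13 and C2-C9 with a bond order of 2.54. What share of the way is that? N4-C2 has covered 21% of the way to its product bond order, and N6-C9 has covered 22% of the way to its product bond order. On average the two forming bonds stand at 22% of their change in bond order. N6-C9 and N4-C2 are about equally far along at the transition state.

The blind forecast that the transition state would be central does not hold: this is an early transition state.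

Now the energies, and you need their convention: energies are given in electronic energy at PBE0-D3(BJ)/def2-TZVP//B3LYP-D3(BJ)/def2-SVP in the gas phase and a barrier is counted from the complex of the two partners, unless something else is named. What does the whole step deliver? From end to end the path has a -72.6 kcal/mol reaction energy between the minima at the two ends of the path, in electronic energy at PBE0-D3(BJ)/def2-TZVP//B3LYP-D3(BJ)/def2-SVP in the gas phase.

Which pair of frontier orbitals lies closest? The gap from the HOMO of partner B to the LUMO of partner A at B3LYP-D3(BJ)/def2-SVP, 5.0 eV, is smaller than the gap from the HOMO of partner A to the LUMO of partner B at B3LYP-D3(BJ)/def2-SVP, 7.2 eV.

What does it cost to bend each molecule into its shape at the saddle point? The electronic distortion energy of partner B at B3LYP-D3(BJ)/def2-SVP in the gas phase, 8.4 kcal/mol, is smaller than that of partner A, 18.5 kcal/mol. Once bent, the two molecules meet with an electronic interaction energy of -13.5 kcal/mol between the two distorted partners at the transition state at B3LYP-D3(BJ)/def2-SVP in the gas phase. Put the terms into one balance. The 18.5 kcal/mol of electronic energy to distort partner A, the 8.4 kcal/mol of electronic energy to distort partner B and the electronic interaction energy of -13.5 kcal/mol between them add up to the barrier of 13.4 kcal/mol in electronic energy above the separated molecules at B3LYP-D3(BJ)/def2-SVP in the gas phase.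

That leaves the height of the climb from the complex, and the calculation arrives at a barrier of 21.8 kcal/mol above the complex of the two partners, in electronic energy at PBE0-D3(BJ)/def2-TZVP//B3LYP-D3(BJ)/def2-SVP in the gas phase.

The blind forecast of 25.0 kcal/mol for the barrier in electronic energy above the complex of the two partners at PBE0-D3(BJ)/def2-TZVP//B3LYP-D3(BJ)/def2-SVP in the gas phase turned out 3.2 kcal/mol too high. With the geometries unchanged, a better level, ωB97M-V/def2-TZVP, gives this step a barrier of 24.9 kcal/mol above the complex of the two partners and a reaction energy of -68.9 kcal/mol.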